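`CCC(=O)[N:9]=[S@@:8](C)[CH2:6][C:2](C)=[CH2:1]`

Groups at the reacting atoms: S8 carries a methyl group, N9 carries a propanoyl group, and C2, next to C6, carries a methyl group. The step as drawn is `CCC(=O)[N:9]=[S@@:8](C)[CH2:6][C:2](C)=[CH2:1]>>CCC(=O)[N:9]([CH2:1][C:2](C)=[CH2:6])[S:8]C`. The step drawn here, read from left to right, is a [2,3] rearrangement of an allyl sulfilimine to an N-allyl sulfenamide. On the left side stands the sulfilimine. S8 is bonded to its methyl group and to C6, it is drawn double to N9, and it bears a stereo mark. C6 is a methylene joined to C2, and C2 is drawn double to the methylene end C1. N9 has two neighbours, S8 and the carbonyl carbon of the propanoyl group. On the right side stands the sulfenamide. N9 has three neighbours: C1, S8 and that carbonyl carbon. S8 has two neighbours, N9 and its methyl group, and bears no stereo mark. C1 is now a methylene joined to N9 and C2, and C6 is the methylene end. C1-N9 is the new bond. C6-S8 breaks. C2-C6 rises to a double bond, and C1-C2 drops to a single bond. The sulfur-nitrogen bond is drawn double on the left and single on the right. Reaction energies are differences between the reactant and the product, each at its lowest located minimum; the two levels differ in how the energy is computed, not in the structures: the geometries are those of B3LYP-D3(BJ)/def2-SVP; the energies are electronic, in the gas phase. From M06-2X/def2-TZVP to ωB97M-V/def2-TZVP this step's reaction energy goes from -23.1 kcal/mol to -22.0 kcal/mol; the shift is +1.1 kcal/mol. In this class, with 70 steps counted, the shift has its median at +1.2 kcal/mol; +0.4 kcal/mol to +1.8 kcal/mol holds eight of ten; this step, one of those counted, lies inside that span. On a further step of the class, add 1.2 kcal/mol to the value at M06-2X/def2-TZVP, and the result estimates that step's reaction energy at ωB97M-V/def2-TZVP, allowing 0.8 kcal/mol, as far as that span reaches from the median; it is the shift's spread that the margin measures: how near either level comes to the true value is another matter; a margin of more than half the median (0.8 kcal/mol on 1.2 kcal/mol) leaves the sign of the shift settled in eight cases of ten and its size open between +0.4 kcal/mol and +1.8 kcal/mol: what carries over is which way, not how far. On this step: -23.1 kcal/mol plus 1.2 kcal/mol gives -21.9 kcal/mol; at ωB97M-V/def2-TZVP the calculation gives -22.0 kcal/mol, a gap of 0.1 kcal/mol, inside the margin; without the median shift the two values lie 1.1 kcal/mol apart.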